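What does a reader with nothing but the drawing need to settle first? The forecaster thought at once of a group that changes its seat. The reactant is `N/[N:6]=[C:9](\O)[CH2:7][C:5](N)=O` and the product is `[CH2:7]=[C:9](O)[N:6](N)[C:5](N)=O`. The carboxamide group hangs on the methylene carbon C7 through its carbonyl carbon C5. In the product the same carbon sits on the nitrogen N6. C7 and N6 are both bonded to C9. N6-C5 forms and C5-C7 breaks, and the reacting atoms C5, C7, C9 and N6 close a ring of four atoms at the transition state.

How high should such a shift come? The forecaster reasoned that a carbonyl carbon would be a helpful migrating atom. It thought the lone pair on N6 could begin to attack C5 while the old bond was still stretching, and that the carbonyl oxygen could take up the extra electron density. The forecaster argued that the hydroxyl group on C9 and the amino group on N6 would push electron density toward N6, and that this should make N6 the readier nucleophile. Against this help the forecaster expected a price for the small cyclic arrangement. On balance it expected a barrier that the carbonyl assistance would bring down from what the cyclic arrangement alone should cost.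

And the geometry? The forecaster expected both changing bonds to be stretched to a like extent at the saddle point. It guessed that the breaking bond would be the longer of the two, since to the forecaster a bond between two carbons should be longer than one between carbon and nitrogen. Bond making and bond breaking should then be in balance, so the forecaster expected a transition state midway along the path.

Now to what has to be known, one item at a time. Is there a proper saddle point at all? The optimised structure has a single imaginary frequency of 461i cm-1, and the path has a single stage. What moves in that mode? In the calculation, C5-C7 makes up 89% of the stretching of the two forming and breaking bonds in the imaginary mode.

How long is the new bond at that point? The computed geometry shows N6-C5 measuring 1.61 Å at the transition state, to be set beside N6-C5 measuring 1.41 Å at the product end of the path. On this distance, the blind forecast of 1.95 Å for N6-C5 at the transition state is 0.34 Å longer than the calculated value.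

What of the bond that is given up? It starts with C5-C7 measuring 1.54 Å at the reactant end of the path, and the saddle point shows C5-C7 measuring 1.99 Å at the transition state. The forecast of 2.05 Å for C5-C7 is 0.06 Å longer than the calculated value and counts as a hit.

Lengths alone do not say how far each bond has come; a bond order is needed, and that needs a definition. For what comes next, the charges are IAO charges and the bond orders are of Wiberg's kind, in the IAO basis, at B3LYP-D3(BJ)/def2-SVP. The saddle point carries a bond order of 0.67 for N6-C5 at the transition state and a bond order of 0.51 for C5-C7. Counted as progress, N6-C5 stands at 63% of its change in bond order, while C5-C7 stands at 46% of its change in bond order. By the same count, on average the two forming and breaking bonds stand at 55% of their change in bond order. Where the saddle point lies on the path is then the question: the blind forecast that the transition state would be central holds: the saddle point is central.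

Where does the charge go meanwhile? N6 bears a charge of -0.33 e on N6 at the reactant end of the path and then a charge of -0.10 e on N6 at the transition state. C7 bears a charge of -0.32 e on C7 at the reactant end of the path and then a charge of -0.49 e on C7 at the transition state.

The energy remains, and it needs its convention: the level is M06-2X/def2-TZVP//B3LYP-D3(BJ)/def2-SVP in the gas phase and the energies are given in electronic energy, unless something else is named; a barrier is counted from the minimum at the reactant end of the path. The two ends of the path are separated by a reaction energy in electronic energy between the minima at the two ends of the path at M06-2X/def2-TZVP//B3LYP-D3(BJ)/def2-SVP in the gas phase that comes to 7.5 kcal/mol. For the climb to the four-membered saddle point the calculation finds a barrier in electronic energy above the minimum at the reactant end of the path at M06-2X/def2-TZVP//B3LYP-D3(BJ)/def2-SVP in the gas phase that comes to 58.5 kcal/mol. As to that height, the blind forecast of 38.0 kcal/mol for the barrier in electronic energy above the minimum at the reactant end of the path at M06-2X/def2-TZVP//B3LYP-D3(BJ)/def2-SVP in the gas phase lies 20.5 kcal/mol under the calculated value.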